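`CC(=O)O/[CH:1]=[CH:3]/[CH:2]=[CH2:7].c1coc(C[CH:5]=[O:9])c1`

We begin with the ring of six reacting atoms at the saddle point of this step, C1, C3, C2, C7, C5 and O9, and we put the drawing on the board: `CC(=O)O/[CH:1]=[CH:3]/[CH:2]=[CH2:7].c1coc(C[CH:5]=[O:9])c1>>CC(=O)O[C@@H:1]1[CH:3]=[CH:2][CH2:7][C@@H:5](Cc2ccco2)[O:9]1`.

The step drawn here, read from left to right, is a hetero-Diels-Alder reaction of a diene with a heterodienophile.

Let us read the left side slowly. In the diene, C1 carries the acetoxy group and C7 is the methylene end. The carbonyl partner brings C5 and O9, and a furan ring hangs from C5 through a methylene link. On the right, C7-C5 forms and C1-O9 forms, which closes the new ring. C2-C3 rises to a double bond, and C5-O9 drops to a single bond. C7-C2 and C3-C1 each drop to a single bond. The acetoxy group stays on C1, and the furan side chain stays on C5. The transition state has the exo shape.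

We take the saddle point and the minima on both sides as optimised at B3LYP-D3(BJ)/def2-SVP in the gas phase, and every other level we look at is a single point on those structures. How high is the barrier at the geometry's own level? What does each of the other levels give for this saddle point? How far apart do those numbers lie?

Energies are given in electronic energy at B3LYP-D3(BJ)/def2-SVP in the gas phase and a barrier is counted from the separated molecules, unless something else is named. The geometry's own level gives us a 13.4 kcal/mol barrier in electronic energy above the separated molecules at B3LYP-D3(BJ)/def2-SVP in the gas phase. Our opening single point comes to a 22.6 kcal/mol barrier in electronic energy above the separated molecules at B3LYP/6-31G(d)//B3LYP-D3(BJ)/def2-SVP in the gas phase. Next on the board we write a 23.5 kcal/mol barrier in electronic energy above the separated molecules at B3LYP/def2-SVP//B3LYP-D3(BJ)/def2-SVP in the gas phase. The remaining functional brings us to a 19.4 kcal/mol barrier in electronic energy above the separated molecules at M06-2X/def2-TZVP//B3LYP-D3(BJ)/def2-SVP in the gas phase.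

Now we turn to the two ends of the step, taken in the same order. The geometry's own level has a reaction energy that comes to -33.4 kcal/mol in electronic energy between the separate, relaxed molecules of the two sides at B3LYP-D3(BJ)/def2-SVP in the gas phase. Beside it we write a reaction energy that comes to -25.4 kcal/mol in electronic energy between the separate, relaxed molecules of the two sides at B3LYP/6-31G(d)//B3LYP-D3(BJ)/def2-SVP in the gas phase. The next line carries a reaction energy that comes to -24.6 kcal/mol in electronic energy between the separate, relaxed molecules of the two sides at B3LYP/def2-SVP//B3LYP-D3(BJ)/def2-SVP in the gas phase. The board then closes this column with a reaction energy that comes to -34.4 kcal/mol in electronic energy between the separate, relaxed molecules of the two sides at M06-2X/def2-TZVP//B3LYP-D3(BJ)/def2-SVP in the gas phase.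

Back to the barrier, and we set each level against the geometry's own. Set against B3LYP-D3(BJ)/def2-SVP, B3LYP/6-31G(d)//B3LYP-D3(BJ)/def2-SVP raises the barrier, counted from the separated molecules, by 9.2 kcal/mol; both barriers are in electronic energy in the gas phase. The dispersion term has its own line on the board. At B3LYP-D3(BJ)/def2-SVP, in electronic energy, the D3(BJ) dispersion term lowers the barrier, counted from the separated molecules, by 10.1 kcal/mol. For the remaining level, set against B3LYP-D3(BJ)/def2-SVP, M06-2X/def2-TZVP//B3LYP-D3(BJ)/def2-SVP raises the barrier, counted from the separated molecules, by 6.0 kcal/mol; both barriers are in electronic energy in the gas phase.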